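Which bonds change when these two molecules join, and what sits at the atoms that react?

Let us take it atom by atom, beginning with the groups on the reacting atoms in the reaction as drawn: `[CH:1]#[N+:7][NH-:2].COC[C:6](COC)=[O:3]>>COC[C:6]1(COC)[NH:2][N:7]=[CH:1][O:3]1`.

The step drawn here, read from left to right, is a 1,3-dipolar cycloaddition of a nitrile imine to a carbonyl group.

Begin with the nitrile imine `[CH:1]#[N+:7][NH-:2]`, a chain of three heavy atoms. Its only substituents are two hydrogens, one on C1 and one on N2. C1 is joined to N7 by a triple bond. The middle atom, N7, bears a formal positive charge, and N2 bears a formal negative charge.

Now the partner, `COC[C:6](COC)=[O:3]`. Its carbonyl carbon C6 bears two methoxymethyl groups, and its carbonyl oxygen O3 bears no substituent.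

The product `COC[C:6]1(COC)[NH:2][N:7]=[CH:1][O:3]1` is one molecule with no formal charges, built around a five-membered ring of one oxygen, two nitrogens and two carbons. Two bonds are new on this side. C1-O3 joins one end of the chain to the carbonyl oxygen, and N2-C6 joins the other end of the chain to the carbonyl carbon.

No bonded pair of atoms comes apart outright. What is gone is one of the three bonds between C1 and N7, so C1-N7 is drawn double in the product. One of the two bonds between O3 and C6 is gone as well, and O3-C6 drops to a single bond.

The class is one in which two molecules become one; the two reaction energies told here are taken between the separate, relaxed molecules of the two sides, as the product side's energy less the reactant side's; the geometries, the harmonic frequencies and the energies all come from one level, B3LYP-D3(BJ)/def2-SVP in the gas phase.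

The correction of this step is +6.4 kcal/mol: its reaction energy is -53.3 kcal/mol in electronic energy and -46.9 kcal/mol with zero-point energy.

Joining two molecules into one turns part of their free motion into vibrations; each vibration holds zero-point energy even at absolute zero, and the product side carries more of that energy.

Across all classes, over 22,029 computed steps in which two molecules become one (none larger than 28 non-hydrogen atoms), the corrections centre on a median of +4.5 kcal/mol, with four in five between +3.4 kcal/mol and +5.6 kcal/mol; without a class to go by, the estimate is the electronic reaction energy plus 4.5 kcal/mol, give or take 1.1 kcal/mol. That count is mostly of cycloadditions, though, and a whole class of any kind can lie outside its margin.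

In this one class 67 steps are counted: median correction +5.2 kcal/mol, four fifths of them between +4.2 kcal/mol and +6.3 kcal/mol; this step's own correction lies over that range.

On a further step of the class the estimate of the reaction energy with zero-point energy is its electronic reaction energy plus 5.2 kcal/mol, give or take 1.1 kcal/mol (how far that range reaches from its median); such a margin covers the correction alone and says nothing of how accurate either reaction energy is.

On this step, by the count of molecules alone, -53.3 kcal/mol plus 4.5 kcal/mol gives -48.8 kcal/mol, 1.9 kcal/mol from the computed -46.9 kcal/mol: outside the count's margin of 1.1 kcal/mol.

The class's rule on this step: -53.3 kcal/mol plus 5.2 kcal/mol gives -48.1 kcal/mol, 1.2 kcal/mol from the computed -46.9 kcal/mol, outside the class's margin of 1.1 kcal/mol; of the two the class's rule lands nearer.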